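The ring of atoms in which the bonds change has five members at the transition state, and the reaction as drawn shows which five: `CC(C)(C)[CH:9]=[N+:7]=[N-:1].COC(=O)[C:5]#[C:2]C(F)(F)F>>COC(=O)[C:5]1=[C:2](C(F)(F)F)[C@@H:9](C(C)(C)C)[N:7]=[N:1]1`. Three of them come from the diazo compound `CC(C)(C)[CH:9]=[N+:7]=[N-:1]`: the carbon C9, which carries one hydrogen and a tert-butyl group, the middle nitrogen N7 with its formal plus charge, and the end nitrogen N1 with its formal minus charge. The other two come from the alkyne `COC(=O)[C:5]#[C:2]C(F)(F)F`: C5, which carries the methyl ester group, and C2, which carries the trifluoromethyl group.

Now walk round that loop as a chemist reads any drawing, counting bonds at each atom. Two bonds form. C9-C2 is a new bond that joins the diazo carbon to the carbon bearing the trifluoromethyl group, and N1-C5 is a new bond that joins the end nitrogen to the carbon bearing the ester. Nothing leaves: every atom of the two starting molecules is found in the product `COC(=O)[C:5]1=[C:2](C(F)(F)F)[C@@H:9](C(C)(C)C)[N:7]=[N:1]1`, whose ring runs from C5 to C2, on to C9, N7 and N1, and back to C5. C9 begins with a double bond to N7, and C9-N7 drops to a single bond. In the product C9 carries four single bonds: to its hydrogen, to the tert-butyl carbon, to C2 and to N7. C2-C5 begins as a triple bond and ends as a double bond in the ring. No bond inside the tert-butyl, ester or trifluoromethyl groups changes as drawn. N7 and N1 share a double bond in the product, and the drawing there puts a formal charge on neither nitrogen.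

No structure was relaxed in a solvent: each number there rests on single points at the gas-phase geometries and is set against the gas phase; energies are electronic, at B3LYP-D3(BJ)/def2-SVP, the barrier counted from the complex of the two partners; 0.5 kcal/mol or less counts as about the same. For this addition the calculation finds a barrier of 8.8 kcal/mol in the gas phase. Acetonitrile lowers the barrier by 2.3 kcal/mol in the conductor-like model and lowers it by 2.1 kcal/mol in SMD. Toluene lowers the barrier by 1.2 kcal/mol in the conductor-like model and lowers it by 0.9 kcal/mol in SMD. In the conductor-like model the barrier comes out 1.1 kcal/mol lower in acetonitrile than in toluene. By charge is meant the IAO charge. The labelled atoms are C9, N7 and N1 of the diazo compound and C5 and C2 of the alkyne, and at them C9-C2 and N1-C5 form, C9-N7 drops to a single bond and C2-C5 drops from a triple to a double bond. The labelled atoms bear 0.14 e less charge, whatever its sign, at the transition state than at the reactant end of the path. In every 100 steps computed alike whose labelled atoms bear over 0.10 e less charge, signs aside, at the transition state, acetonitrile in the conductor-like model lowers the barrier in 31, raises it in 33 and leaves it about the same in 36: this step belongs to the 31 with the lower barrier; in SMD acetonitrile lowers this step's barrier.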